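Start with what the forecaster could see. It had the two drawn structures, `C[C@@H:9]1C[C:7](O)=[N:3][C:8]1=O` and `C[C@@H:9]1C[C@:7]1(O)[N:3]=[C:8]=O`, the list of bonds that change, and the method and medium that were to be used. It saw no energy, no distance and no bond order from the calculation.

What do the drawings themselves tell you? The reactant is a five-membered ring. C9 bears the methyl group and is bonded to the carbonyl carbon C8 and, through a methylene group, linked to C7. C7 carries the hydroxyl group and is doubly bonded to N3, and N3 is in turn bonded to C8. In the product the C9-C8 bond breaks and the C9-C7 bond forms. C9, the methylene carbon and C7 now make up a three-membered ring, and C8 hangs outside it, held only by N3 and its oxygen. Along the way C7-N3 drops to a single bond and C8-N3 rises to a double bond. The reacting atoms C9, C7, N3 and C8 form a ring of four atoms at the saddle point.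

How did the forecaster reason from there? The forecaster pictured a saturated carbon migrating from C8 to C7 in a single event, shared between both carbons while the double bonds rearrange. It reasoned that a shift of this kind should be intrinsically costly. The forecaster thought the hydroxyl group on C7 and the push from nitrogen toward C8 would help only slightly, and it expected the methyl group on C9 to change nothing of note. The forecaster judged that the small ring of the product would make the step cost energy overall. From that the forecaster inferred a late transition state, and it expected the new C9-C7 contact to be fairly short there with the old C9-C8 bond clearly stretched. Its barrier was expected to be high.

Now the calculation. You begin with the geometry. As for the course of the path, the path runs in one stage. The forming bond ends as a C9-C7 distance of 1.52 Å at the product end of the path. How close are the two carbons at the top? The optimised saddle point has a C9-C7 distance of 1.92 Å at the transition state. On this contact, the forecast of 1.80 Å for C9-C7 came out 0.12 Å too short, which counts as a hit. The breaking bond sets out from a C9-C8 distance of 1.55 Å at the reactant end of the path. At the top of the path the structure shows a C9-C8 distance of 2.20 Å at the transition state. The forecast of 2.05 Å for C9-C8 came out 0.15 Å too short, which counts as a hit.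

How far has each bond changed at that point? A convention is needed for this: the bond orders are of Wiberg's kind, in the IAO basis and the charges are IAO charges, at B3LYP-D3(BJ)/def2-SVP. By that count C9-C7 has covered 45% of the way to its product bond order at the transition state, and C9-C8 has covered 70% of the way to its product bond order. In the calculation, on average the two forming and breaking bonds stand at 57% of their change in bond order. Concerning the place of the saddle point along the path: the blind forecast that the transition state would be late does not hold: the saddle point is central.

What remains is the energy, and here too you need a convention: what follows is electronic energy at M06-2X/def2-TZVP on geometries from B3LYP-D3(BJ)/def2-SVP in the gas phase wherever nothing else is named, with each barrier counted from the minimum at the reactant end of the path. The two ends of the path are separated by a 27.9 kcal/mol reaction energy in electronic energy between the minima at the two ends of the path at M06-2X/def2-TZVP//B3LYP-D3(BJ)/def2-SVP in the gas phase. How high is the climb? The computed path has a barrier of 72.2 kcal/mol in electronic energy above the minimum at the reactant end of the path at M06-2X/def2-TZVP//B3LYP-D3(BJ)/def2-SVP in the gas phase. For this height, the blind forecast of 52.0 kcal/mol for the barrier in electronic energy above the minimum at the reactant end of the path at M06-2X/def2-TZVP//B3LYP-D3(BJ)/def2-SVP in the gas phase came out 20.2 kcal/mol too low.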